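The bonds stay. Every atom keeps its neighbours from the opening frame to the closing frame, and the amide stays an amide. I lay the drawings side by side. Here is `Fc1c([c:1](F)[c:7]([NH:5][C:8](=[O:3])[CH2:4][C:6](Nc2cc3c(cc2)c(/C=C/c2ccccn2)n[nH]3)=O)c(c1F)F)F`, compound P. And here is `c1c(C2C[C@@H:14]([C:12]([NH:11][c:10]3scc[n:9]3)=[O:15])[O:13]N=2)ccc(c1)OC`, compound Q. Each shows a rotation around the bond from carbon to nitrogen of an N-aryl amide. I want the common ground at the moving part before anything else. The energies and geometries were computed with the neural network potential OrbMol v2. In both drawings a carbonyl carbon carries an oxygen, a carbon neighbour and a nitrogen. That nitrogen carries a hydrogen and an aromatic ring. The neighbours differ. In compound P, N5 sits on a benzene ring with fluorine on every remaining carbon, and C8 leads to C4, a methylene that links to a further amide at C6. In compound Q, N11 sits on a thiazole ring at C10, the carbon between sulfur and N9, and C12 leads to C14, a ring carbon bonded to O13 in an isoxazoline. The molecules differ in more than the groups next to the axis. Compound P ends in an indazole with a vinyl link to a pyridine, and compound Q in a methoxy-bearing benzene ring.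

I begin with the fluorinated amide. C7 and H5 of compound P trade places: C7 is on the side of O3 at the outset, H5 at the finish. The torsion angle O3-C8-N5-C7 of compound P moves from about 5° through -69° at the top to about -165°. At the top C7 and H5 of compound P straddle the carbonyl plane and lean toward O3. Next I check the axis and the nitrogen. At the top C8-N5 of compound P comes to 1.46 Å; it is 1.37 Å at the outset and 1.37 Å at the finish. The total of the bond angles around N5 of compound P moves from 359° through about 335° at the top to 358°. C8-O3 of compound P reads 1.20 Å at the top, against 1.22 Å at the outset and 1.21 Å at the finish. I look further out along the chain. C4-C8 of compound P turns as well on the way. At the outset the torsion angle C6-C4-C8-O3 of compound P is about 55°, at the top 16°, at the finish about 90°. The group joined through N5-C7 of compound P turns as well. The departure from flat about N5-C7 of compound P goes from about 60° at the outset to about 35° at the top and to about 85° at the finish. Now the ledger. Energies are gas-phase electronic energy, counted from the starting form. I read a saddle point 15.2 kcal/mol above the start for compound P. Each barrier comes from one starting conformer only. The end of compound P lies at 0.7 kcal/mol against the start, which counts as level. I note the origin of those energies. The potential aims to copy ωB97M-V in def2-TZVPD.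

I turn to the thiazole amide and run the same checks. The side of O15 of compound Q is held by C10 at the outset and by H11 at the finish. The torsion angle O15-C12-N11-C10 of compound Q goes from about 0° at the outset to -68° at the top and to about 160° at the finish. At the top both groups on N11 of compound Q lean toward O15, one on each face of the carbonyl plane. C12-N11 of compound Q moves from 1.35 Å through 1.45 Å at the top to 1.38 Å. The total of the bond angles around N11 of compound Q moves from 360° through about 340° at the top to 356°. I keep my eye on the ring oxygen beside C14. The distance H11···O13 of compound Q goes from 2.2 Å at the outset to 4.3 Å at the top and to 3.8 Å at the finish. C14-C12 of compound Q turns as well on the way. The group joined through N11-C10 of compound Q turns as well. At the top the twist about N11-C10 (zero when flat) of compound Q comes to about 25°; it is about 5° at the outset and about 60° at the finish. For the energy I find a saddle point 23.0 kcal/mol above the start for compound Q. The second minimum of compound Q sits 7.9 kcal/mol above the first. The return path gives a barrier of 15.1 kcal/mol for the way back of compound Q. A single way over the top was located in each molecule, and more may exist. I set the tops against each other. Which barrier is higher? Compound Q has the higher barrier, 7.8 kcal/mol above that of compound P.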